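What sits on the reacting atoms? In `C[C:1]([N+](=O)[O-])=[CH2:2]` the carbon C1 carries a methyl group and a nitro group, while C2 is a plain methylene end. In `[CH2:5]=[N+:8]=[N-:3]` the methylene carbon C5 is joined to N8, and N8 to the terminal nitrogen N3. C5-C1 forms and N3-C2 forms, so a ring closes: `C[C@@:1]1([N+](=O)[O-])[CH2:5][N:8]=[N:3][CH2:2]1`, with a quaternary C1.

How high should the climb be? The forecaster reasoned that the nitro group makes the alkene a willing partner for a reactive dipole. It reasoned that this orientation is the unfavourable one, since the dipole carbon would rather join the unsubstituted carbon. The barrier was expected to stay within easy reach all the same.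

How much energy should be set free? The forecaster argued that trading two pi bonds for two sigma bonds should release a lot of energy. It thought that the lost conjugation of the nitro group and the quaternary carbon would take back only a small part.

Which convention applies? Throughout, the level is ωB97M-V/def2-TZVP//B3LYP-D3(BJ)/def2-SVP in the gas phase and the energies are given in electronic energy, unless something else is named; a barrier is counted from the separated molecules.

What does the saddle point cost in that convention? The calculation finds a 13.1 kcal/mol barrier in electronic energy above the separated molecules at ωB97M-V/def2-TZVP//B3LYP-D3(BJ)/def2-SVP in the gas phase. The blind forecast of 13.0 kcal/mol for the barrier in electronic energy above the separated molecules at ωB97M-V/def2-TZVP//B3LYP-D3(BJ)/def2-SVP in the gas phase came out 0.1 kcal/mol too low, which counts as a hit. On the energy of the ring closure: the blind forecast of -36.0 kcal/mol for the reaction energy in electronic energy between the separate, relaxed molecules of the two sides at ωB97M-V/def2-TZVP//B3LYP-D3(BJ)/def2-SVP in the gas phase came out 2.3 kcal/mol too high.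

What happens on leaving the bare electronic energy? With vibrations at their lowest level included, the result is a 15.2 kcal/mol barrier in electronic energy with zero-point energy above the separated molecules at ωB97M-V/def2-TZVP//B3LYP-D3(BJ)/def2-SVP in the gas phase. The thermal step gives a 14.2 kcal/mol barrier in enthalpy above the separated molecules at ωB97M-V/def2-TZVP//B3LYP-D3(BJ)/def2-SVP in the gas phase. Next comes a 27.2 kcal/mol barrier in free energy (harmonic, 1 atm) above the separated molecules at ωB97M-V/def2-TZVP//B3LYP-D3(BJ)/def2-SVP in the gas phase.

Do the soft vibrations matter? In the treatment after Grimme the entropy of each vibration lies between that of a harmonic oscillator and that of a free rotor, nearer the rotor the softer the vibration, while zero-point energy and enthalpy stay harmonic. Treated so, the step has a 27.2 kcal/mol barrier in free energy (low modes after Grimme, 1 atm) above the separated molecules at ωB97M-V/def2-TZVP//B3LYP-D3(BJ)/def2-SVP in the gas phase.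

And the standard state? With the other one the calculation has a 25.3 kcal/mol barrier in free energy (harmonic, 1 M) above the separated molecules at ωB97M-V/def2-TZVP//B3LYP-D3(BJ)/def2-SVP in the gas phase.

From where else can one count? The two partners form a complex, and from it the same saddle point means a 17.4 kcal/mol barrier in electronic energy above the complex of the two partners at ωB97M-V/def2-TZVP//B3LYP-D3(BJ)/def2-SVP in the gas phase.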